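Start with the ring of atoms in which the bonds change, and keep the reaction in front of you as you do: `CC[C:3](C)=[N+:2]=[N-:9].N#CC[CH:4]=[CH2:5]>>CC[C@:3]1(C)[N:2]=[N:9][C@H:4](CC#N)[CH2:5]1`. At the transition state that ring has five atoms: C3, N2 and N9 from one partner, C4 and C5 from the other.

Where do those atoms come from? One partner is the diazo compound `CC[C:3](C)=[N+:2]=[N-:9]`. Its carbon, C3, carries a methyl group and an ethyl group and is doubly bonded to N2, and N2 is doubly bonded to the end nitrogen, N9. As drawn, N2 bears a formal plus charge and N9 a formal minus charge. The other partner is the alkene `[CH2:5]=[CH:4]CC#N`. Its double bond joins C4, which carries the cyanomethyl chain, to C5, the methylene end.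

Now, what do you get? The product is `CC[C@@:3]1(C)[CH2:5][C@@H:4](CC#N)[N:9]=[N:2]1`. Walk round its ring with your finger: C3 to N2, N2 to N9, N9 to C4, C4 to C5, and C5 back to C3. How many of those links are new? Two: neither partner has C3-C5 or N9-C4. So which end of the alkene goes where? The methylene end, C5, is bonded to C3, the carbon with the methyl and ethyl groups, and C4 is bonded to the end nitrogen, N9.

What happens to the old links? C3-N2 drops to a single bond, and C5-C4 drops to a single bond. N2 and N9 are joined by a double bond in the product as drawn, and the product carries no formal charges. The cyano group stands outside the ring, untouched, and so do the methyl and ethyl groups. C3 and C4 are stereocentres in the product, each with four different groups.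

How high is the barrier of this step?

Energies are electronic, at B3LYP-D3(BJ)/def2-SVP; the barrier is counted from the complex of the two partners; each number in a solvent rests on single points at the gas-phase geometries and is set against the gas phase; 0.5 kcal/mol or less counts as about the same. The calculation gives a barrier of 12.3 kcal/mol in the gas phase. In acetonitrile the conductor-like model raises the barrier by 0.1 kcal/mol and SMD raises it by 0.1 kcal/mol: both count as about the same as in the gas phase. In toluene the conductor-like model raises the barrier by 0.1 kcal/mol and SMD raises it by 0.2 kcal/mol: both count as about the same as in the gas phase. Between the two solvents in the conductor-like model the barrier differs by 0.0 kcal/mol, which counts as about the same. By charge is meant the IAO charge. The labelled atoms are C3, N2 and N9 of the diazo unit and C4 and C5 of the alkene double bond: C3-C5 and N9-C4 form, C3-N2 and C5-C4 drop to single bonds, and N2-N9 is drawn double on both sides. Signs aside, the labelled atoms bear 0.12 e less charge at the transition state than at the reactant end of the path. Of every 100 steps computed alike whose labelled atoms bear over 0.10 e less charge, signs aside, at the transition state, acetonitrile in the conductor-like model lowers the barrier in 31, leaves it about the same in 36 and raises it in 33: this step is one of the 36 with about the same barrier; in SMD acetonitrile leaves this step's barrier about the same.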